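Question: in the step `CO[B:2](OC)[CH2:5]/[CH:4]=[CH:1]/Cl.[CH2:6]=[O:3]>>CO[B:2](OC)[O:3][CH2:6][C@H:1](Cl)[CH:4]=[CH2:5]`, which bonds change, and what barrier does the calculation give for it? C1-C6 and B2-O3 form, and C5-B2 breaks. The step drawn here, read from left to right, is an allylboration of an aldehyde. The boron partner, `CO[B:2]([CH2:5]/[CH:4]=[CH:1]/Cl)OC`, is a boronic ester: B2 carries two methoxy groups and the methylene carbon C5, and C5 is joined to C4 of the carbon-carbon double bond C1-C4, whose other end, C1, carries a chlorine atom and a hydrogen. The aldehyde, `[CH2:6]=[O:3]`, is formaldehyde, with O3 doubly bonded to C6. The chlorine-bearing carbon C1 is the atom that meets C6, and O3 is the atom that meets B2. C1-C4 drops to a single bond, C4-C5 rises to a double bond, and O3-C6 drops to a single bond. At the saddle point B2, O3, C6, C1, C4 and C5 form a ring of six atoms, boat in shape. In the product, `[CH2:5]=[CH:4][C@@H:1](Cl)[CH2:6][O:3][B:2](OC)OC`, B2 bears three oxygen atoms, O3 among them, and C1 bears the chlorine, a hydrogen, C6 and a terminal vinyl group. Barriers from the separated molecules, in electronic energy, in the gas phase, on geometries optimised at B3LYP-D3(BJ)/def2-SVP. 4.7 kcal/mol at B3LYP-D3(BJ)/def2-SVP, 10.7 kcal/mol at B3LYP-D3(BJ)/def2-TZVP: this step's barrier moves by +6.0 kcal/mol between the two. Eight of ten of the 56 steps of its class computed alike show a move between +5.6 kcal/mol and +8.1 kcal/mol, with a median of +6.6 kcal/mol: this step lies inside that span. What carries over to a next step computed alike is the barrier at B3LYP-D3(BJ)/def2-SVP plus the class's median, with an allowance of 1.5 kcal/mol, as an estimate of the barrier at B3LYP-D3(BJ)/def2-TZVP: it held in eight of ten or more of these steps. Left as it stands, this step's 4.7 kcal/mol at B3LYP-D3(BJ)/def2-SVP lies 6.0 kcal/mol from its barrier at B3LYP-D3(BJ)/def2-TZVP; the sum with the median, 11.3 kcal/mol, is 0.6 kcal/mol off, within the allowance. The 56 steps counted include this step.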